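Bonds to make and break: the step is `CCOc1ccc(/[N:4]=[CH:8]/[C:2](C)=[N+:9]=[N-:5])cc1>>CCOc1ccc(-[n:4]2[cH:8][c:2](C)[n:9][n:5]2)cc1`. One bond forms, N4-N5, and it joins the imine nitrogen to the terminal nitrogen of the diazo group. No bond breaks outright as drawn. N4-C8 and C2-N9 drop to single bonds, and C8-C2 rises to a double bond. N9 and N5 stay bonded to each other on both sides of the arrow.

Now the chain itself. The starting molecule is open: the ethoxyphenyl group stands on N4, N4 is doubly bonded to C8, C8 carries one hydrogen and is singly bonded to C2, and C2 carries the methyl group and the diazo unit. N9 bears the formal plus charge and N5 the formal minus charge. N4 and N5 are the two ends of a chain of five atoms, four bonds apart, so the new bond closes a ring inside one molecule, with no partner coming in from outside. The product is a triazole, a five-membered ring of three nitrogens and two carbons, and it has no formal charges. Walking round it from N4 gives C8, C2, N9 and N5, and N5 is bonded back to N4. The ethoxyphenyl group stays on N4, the hydrogen on C8 and the methyl group on C2. Reactant and product are isomers. The calculation has one saddle point between the two minima, so all of these bond changes belong to one step.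

Each number in a solvent rests on single points at the gas-phase geometries, in electronic energy at B3LYP-D3(BJ)/def2-SVP, and is set against the gas phase; the barrier is counted from the minimum at the reactant end of the path; up to 0.5 kcal/mol counts as about the same. The saddle point in question lies between the open chain and the triazole. The calculation finds a barrier of 6.6 kcal/mol in the gas phase. With the conductor-like model, acetonitrile raises the barrier by 0.7 kcal/mol; toluene raises it by 0.4 kcal/mol: the second counts as about the same as in the gas phase. With SMD, acetonitrile raises the barrier by 0.1 kcal/mol; toluene lowers it by 0.3 kcal/mol: both count as about the same as in the gas phase. The two continuum models part most for toluene: SMD gives a barrier 0.7 kcal/mol lower than the conductor-like model. C2 is the carbon that carries the methyl group at both ends of the path. Charges are IAO charges. The labelled atoms are the imine nitrogen N4, the imine carbon C8, the diazo carbon C2 and the two diazo nitrogens N9 and N5; at them N4-N5 forms, N4-C8 and C2-N9 drop to single bonds and C8-C2 rises to a double bond. At the transition state the labelled atoms bear 0.24 e less charge, signs aside, than at the reactant end of the path. Of every 100 steps computed alike whose labelled atoms bear over 0.10 e less charge, signs aside, at the transition state, acetonitrile in the conductor-like model lowers the barrier in 31, leaves it about the same in 35 and raises it in 34: this step is one of the 34 with the higher barrier; in SMD acetonitrile leaves this step's barrier about the same.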